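Bonds to make and break, read off `C[N+:9]([CH-:3][C:2](Cl)=[CH2:6])=[CH2:5]>>C[N:9]1[CH:3]=[C:2](Cl)[CH2:6][CH2:5]1`: nothing breaks outright, and C5-C6 forms as the one new bond. As drawn, from left to right, this step is a 1,5-electrocyclisation of a C-vinyl azomethine ylide.

Now the account, atom by atom, for my own later use. The reactant is an open chain with two formal charges: N9 has the plus, C3 has the minus, and the molecule as a whole is neutral. Walk along it from one end. C5 is a methylene end, double-bonded to N9; N9 is bonded to C3; C3 is bonded to C2; C2 is double-bonded to C6, the other methylene end. So the two ends of the chain are C5 and C6, and joining them closes a ring.

Three order changes come with that new bond. N9-C5 drops to a single bond. C2-C6 drops to a single bond. C3-C2 rises to a double bond.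

The product is a neutral five-membered ring holding one nitrogen and four carbons. Going round it: N9, C3, C2, C6, C5, and back to N9. The formal charges are gone: N9 is a neutral ring nitrogen, and C3 is a neutral alkene carbon. C3 and C2 are the double-bonded pair, and C6 and C5 are two adjacent methylene carbons.

What sits on the reacting atoms, as drawn. N9 bears a methyl group on both sides of the arrow. C2 bears the chlorine, also on both sides, and has no hydrogen. C3 bears one hydrogen on both sides. C5 and C6 each bear two hydrogens and no other group, so the new bond joins two unsubstituted methylene carbons. The chlorine sits next to C6, one of the two atoms of the new bond, and the methyl group sits next to C5, the other one. That is the whole inventory: one methyl group, one chlorine, hydrogens otherwise.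

How far a bond has come means the share that it has made of its change in Wiberg bond order between the path's two ends; energies are electronic, at B3LYP-D3(BJ)/def2-SVP, in the gas phase, counted from the minimum at the reactant end of the path. This step's barrier is 10.6 kcal/mol and its reaction energy -36.3 kcal/mol. The saddle point in numbers: C5-C6 2.45 Å (bond order 0.42). The 95 steps of its class, computed alike, have a median of 31% for how far the forming bond has come at the saddle point, and eight of ten lie between 30% and 33%; here it is 31%: this step lies at that median. Cut in two at their median reaction energy, -40.9 kcal/mol, these steps stand so: the more downhill half has its saddle points at a median of 31%, the other half at 32%: within a point of each other: in this class the two halves do not part; this step is of the less downhill half. Three classes, computed alike and ordered by their median reaction energies, each with that median and, behind it, the median of how far the bonds have come at its saddle points: this step's class, 95 steps: -40.9 kcal/mol, 31%; a six-electron ring closure of a dienylketene to a cyclohexa-2,4-dienone, 118 steps: -28.6 kcal/mol, 27%; a retro-Diels-Alder loss of carbon dioxide from the bicyclic adduct of a 2-pyrone and an alkene, 59 steps: -8.5 kcal/mol, 54%. Eight of ten or more of the steps of this step's class keep within 2 points of its median; allow for as much on a next step of the class.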